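Can you walk me through this step, `c1(cc(ccc1/C=C1\CN(C)C/C(C1=O)=C\c1c[n:5]ccc1)F)Br.C(=C)[CH2:6][Br:1]>>c1c(Br)c(/C=C2\CN(C/C(C2=O)=C\c2c[n+:5]([CH2:6]C=C)ccc2)C)ccc1F.[Br-:1]`, and tell me how high its barrier is?

Begin with the reacting atoms as drawn. N5 is the ring nitrogen of the substrate, and both ring carbons next to it carry hydrogen. One of those carbons is flanked by the ring carbon that bears the arm: a carbon-carbon double bond to a cyclic ketone. That ketone ring also holds a methylated nitrogen and a second arm with a ring bearing fluorine and bromine. In the allyl bromide, C6 is a methylene carbon bonded to Br1 and to one carbon of the carbon-carbon double bond. So N5-C6 forms and C6-Br1 breaks. In the product N5 carries a formal positive charge and Br1 stands alone as bromide.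

What happens here is an SN2 attack on an alkyl halide by a pyridine-type ring nitrogen.

What might one predict from these structures? The forecaster reasoned that two neutral partners must become a cation and an anion, with only their mutual attraction and the polarisability of the large substrate to ease the charges. It expected this to make the step hard and the transition state late, since the bromide should have to leave well before the charges pay for themselves. The forecaster thought that the neighbouring double bond should ease the barrier. It judged that the effects of the arm on N5 should roughly cancel. It expected the free energy correction to add slightly to the electronic barrier. The forecaster expected C6-Br1 to be stretched substantially and N5-C6 to be well developed but short of its final length.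

Now the geometry. The computed structures give a C6-Br1 length of 1.96 Å in the path's first minimum and N5-C6 measuring 1.49 Å at the path's product end. Between those two pictures stands a structure with lengths of 1.91 Å for N5-C6 and 2.58 Å for C6-Br1 in the transition structure. For the forming bond, the forecast of 2.05 Å for N5-C6 turned out 0.14 Å too long. The forecast of 2.50 Å for C6-Br1 turned out 0.08 Å too short.

Next, the bonding in that structure. GFN2-xTB yielded charges and Wiberg bond orders. They give N5-C6 with a bond order of 0.41 at the saddle beside C6-Br1 with a bond order of 0.39. Which partner supplies the electrons? The substrate has given up charge at the saddle point. In turn, the allyl bromide has taken up charge at the saddle point.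

That leaves your question of height. A neural network potential named OrbMol v2 yielded both energies and geometries. Gas-phase free energy (1 atm, 298 K, Grimme's treatment of low modes) is meant, counted from the complex of both partners, unless said otherwise. The climb comes out as a barrier of 32.2 kcal/mol. The blind forecast of 22.0 kcal/mol for the barrier turned out 10.2 kcal/mol too low. The barrier rests on a single initial conformer. The potential aims to copy ωB97M-V with def2-TZVPD.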